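`CC(=O)[N-:9]/[N+:5](C)=[N:6]/C.C=CC[CH:7]=[CH2:8]`

An acetyl group on N9, a methyl group on N5, a second methyl group on N6, an allyl group on C7 and two hydrogens on C8: these are the groups at the reacting atoms in `CC(=O)[N-:9]/[N+:5](C)=[N:6]/C.C=CC[CH:7]=[CH2:8]>>C=CC[C@@H:7]1[N:9](C(C)=O)[N:5](C)[N:6](C)[CH2:8]1`. The step drawn here, read from left to right, is a 1,3-dipolar cycloaddition of an azimine to an alkene. The azimine is an open chain of three nitrogens in the sequence N9, N5, N6. N9 carries a formal negative charge, and the carbonyl carbon of its acetyl group is bonded directly to it. N5, the middle nitrogen, carries a formal positive charge and its methyl group. A single bond joins N5 to N9, and a double bond joins it to N6. The second molecule is a pentadiene with two terminal carbon-carbon double bonds separated by one methylene group. One of them, C8-C7, takes part in the step. C7 bears one hydrogen and the allyl group, whose own double bond stands unchanged in the product, and C8 is a methylene end. Two bonds form. N9-C7 joins the acetyl-bearing nitrogen to the allyl-bearing carbon, and N6-C8 joins the methyl-bearing end of the azimine to the methylene end of the alkene. N6-N5 drops to a single bond, and C8-C7 drops to a single bond. New in the product is a five-membered ring of three nitrogens and two carbons. Its formal charges are gone, each ring nitrogen now has three single bonds, and C7 is a stereocentre. Barriers from the separated molecules, in electronic energy, in the gas phase, on geometries optimised at B3LYP-D3(BJ)/def2-SVP. Between B3LYP-D3(BJ)/def2-SVP and ωB97M-V/def2-TZVP this step's barrier moves by +6.1 kcal/mol: from 6.1 kcal/mol to 12.2 kcal/mol. That move has a median of +7.6 kcal/mol in its class (154 steps computed alike) and runs from +5.4 kcal/mol to +9.5 kcal/mol in eight of ten: this step lies inside that span. Add the class's median to a barrier at B3LYP-D3(BJ)/def2-SVP: in eight of ten or more of these steps the sum lay within 2.2 kcal/mol of the barrier at ωB97M-V/def2-TZVP; on a next step of the class allow for as much. For this step too the sum came within the allowance: 13.7 kcal/mol, 1.5 kcal/mol from its barrier at ωB97M-V/def2-TZVP.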